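`[CH:3]#[CH:4].C1CC1O[BH:9]OC1CC1>>C1CC1O[B:9](OC1CC1)[CH:3]=[CH2:4]` is the cyclopropyl member, and `[CH:3]#[CH:4].COCO[BH:9]OCOC>>COCO[B:9](OCOC)[CH:3]=[CH2:4]` is the methoxymethyl member. The two reactions drawn here belong to one class: read from left to right, each is a hydroboration of an alkyne by a free monomeric borane, boron and hydrogen adding to one side over four centres.

Same in both reactions: the partner is acetylene, C3 and C4 joined by a triple bond, one hydrogen on each. The borane has B9 carrying H9 and two oxygen atoms, and nothing else. Two bonds form, C3-B9 and C4-H9, and one breaks, B9-H9. C3-C4 is drawn triple on the left and double on the right. Reacting atoms, then: C3, C4, B9, H9.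

One thing differs: the group on the two oxygen atoms of the borane. In the cyclopropyl member each oxygen is bonded to a carbon of a three-membered carbon ring. In the methoxymethyl member each oxygen is bonded to a methylene carbon, and that carbon carries a second oxygen with a methyl on it. Each member has its group twice. The oxygen stands next to B9, and the group's attachment carbon is two bonds away from B9.

The products are vinylboronate esters with both groups still in place: B9 sits on C3, which keeps its hydrogen, and C4 is a methylene end holding the former H9.

The barriers are given in electronic energy, in the gas phase; which barrier is the lower is said only for gaps over 1.0 kcal/mol; each structure is the one optimised at B3LYP-D3(BJ)/def2-SVP, whatever the level of its energy; for either member a barrier is the height above the separated molecules. The barriers at M06-2X/def2-TZVP are 31.9 kcal/mol for the cyclopropyl member and 29.5 kcal/mol for the methoxymethyl member: the methoxymethyl member has the lower barrier, by 2.4 kcal/mol. At ωB97M-V/def2-TZVP the calculation gives 31.6 kcal/mol for the cyclopropyl member and 29.3 kcal/mol for the methoxymethyl member, a gap of 2.3 kcal/mol with the methoxymethyl member as the lower. With the change of level the cyclopropyl member's barrier moves by -0.3 kcal/mol and the methoxymethyl member's by -0.2 kcal/mol; with its sign, as the methoxymethyl member's barrier less the cyclopropyl member's, the gap reads -2.4 kcal/mol and then -2.3 kcal/mol: a move of 0.1 kcal/mol. Taking the counted pairs of the class together, 44 pairs of 38 reactions, the same change of level moves a barrier by 0.3 kcal/mol in the median and a pair's gap by 0.2 kcal/mol, sizes without sign; eight of ten gaps move by 0.4 kcal/mol or less; where the gap is called at M06-2X/def2-TZVP, in 26 pairs, the order holds at ωB97M-V/def2-TZVP in 23, turns in none and is too close to call in 3; the count takes in this pair too. If a further pair of this class is in question, the gap at M06-2X/def2-TZVP stands for the gap at ωB97M-V/def2-TZVP, give or take 0.4 kcal/mol in eight cases of ten; against a gap's 0.2 kcal/mol, a barrier's own median move is 0.3 kcal/mol: more, but not twice as much; what is counted is what the change of level does to a pair's gap, not the error of either level. For this pair the gap's move is 0.1 kcal/mol: within the 0.4 kcal/mol that covers eight cases of ten; the order of the two holds, with the methoxymethyl member the lower at M06-2X/def2-TZVP as at ωB97M-V/def2-TZVP.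

How often such an estimate holds was counted on some computed cases of the class; for further cases it may hold less often.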